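`Fc1ccccc1/[N:4]=[CH:1]/[C:5]1=[C:3]([CH3:8])CCC1>>Fc1ccccc1[NH:4]/[CH:1]=[C:5]1/CCC[C:3]1=[CH2:8]`

`C1CC(/[N:4]=[CH:1]/[C:5]2=[C:3]([CH3:8])CCC2)C1>>C1CC([NH:4]/[CH:1]=[C:5]2/CCC[C:3]2=[CH2:8])C1`

Read from left to right, both reactions drawn here are of one class: each is a [1,5] sigmatropic shift of hydrogen from a methyl group, cis to the imine carbon and facing the lone pair of nitrogen, to the nitrogen of a 1-azadiene, giving a dienamine.

The two structures differ in one group, the substituent on N4. In the 2-fluorophenyl member this is a benzene ring joined to N4 through one ring carbon, with fluorine on the neighbouring ring carbon. The cyclobutyl group of the other member is a saturated ring of four carbons. In the cyclobutyl member it is joined to N4 through one ring carbon. The changed group therefore stands directly on an atom that acquires a bond in the reaction. The remainder of the two reactants is identical and is built on a cyclopentene ring. The ring double bond is C3-C5. C5 carries the imine carbon C1, which bears one hydrogen and is double-bonded to N4. C3 carries the methyl carbon C8, and H8 is one of the hydrogens of that methyl group. In both members the H8-C8 bond breaks and the H8-N4 bond forms. C8-C3 and C5-C1 each rise to a double bond, while C3-C5 and C1-N4 each drop to a single bond. In each product N4 bears the former H8, the varied group and C1. C1 is double-bonded to the ring atom C5, and C8 is now a methylene end double-bonded to the ring atom C3.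

A gap is called only where it is larger than 1.0 kcal/mol; one set of geometries, from B3LYP-D3(BJ)/def2-SVP, serves both levels; every barrier below is an electronic energy in the gas phase; a barrier means, for both members, the height above the reactant at its lowest located minimum.

At M06-2X/def2-TZVP the barrier is 31.8 kcal/mol for the 2-fluorophenyl member and 33.4 kcal/mol for the cyclobutyl member, a gap of 1.6 kcal/mol with the 2-fluorophenyl member as the lower.

The 2-fluorophenyl member's barrier stands at 32.3 kcal/mol and the cyclobutyl member's at 33.7 kcal/mol at ωB97M-V/def2-TZVP, a gap of 1.4 kcal/mol with the 2-fluorophenyl member as the lower.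

Going from M06-2X/def2-TZVP to ωB97M-V/def2-TZVP, the barrier of the 2-fluorophenyl member moves by +0.5 kcal/mol, that of the cyclobutyl member by +0.3 kcal/mol; the gap, the cyclobutyl member's barrier less the 2-fluorophenyl member's, goes from +1.6 kcal/mol to +1.4 kcal/mol: a move of 0.2 kcal/mol.

With 97 pairs of 87 reactions of this class counted, by size, the median move is 0.6 kcal/mol for a barrier and 0.2 kcal/mol for a gap, and eight gaps of ten move by 0.5 kcal/mol or less; the order that is called at M06-2X/def2-TZVP, in 62 pairs, stands at ωB97M-V/def2-TZVP in 59, is turned round in none and is too close to call in 3; this pair is among those counted.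

Where a further pair of the class comes in, carry the gap over from M06-2X/def2-TZVP to ωB97M-V/def2-TZVP unchanged and allow 0.5 kcal/mol, which covers eight cases of ten; a barrier by itself moves by 0.6 kcal/mol in the median, at least twice as far as a gap (0.2 kcal/mol); none of these numbers says how accurate either level is.

The gap of this pair moves by 0.2 kcal/mol, which lies within the 0.5 kcal/mol that covers eight cases of ten; and the order stands: the lower barrier is the 2-fluorophenyl member's at M06-2X/def2-TZVP and at ωB97M-V/def2-TZVP.

How often such an estimate holds was counted on some computed cases of the class; for further cases it may hold less often.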